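A: Start with what the forecaster had on the page: the drawn structures, the list of bonds that change, the method and the medium. It had no energy, no length and no bond order from any calculation.

B: And the structures themselves?

A: The reactant is `N[CH:5]([C:4](=[O:7])[OH:8])[C:1](=O)O`. C5 carries an amino group and two carboxyl groups. One carboxyl carbon is C1, the other is C4, and C4 bears the carbonyl oxygen O7 and the hydroxyl oxygen O8. The products are `N[CH:5]=[C:4]=[O:7]` and `O=[C:1](O)[OH:8]`.

B: So O8 changes its partner.

A: Yes. C1-O8 forms, C5-C1 breaks, C4-O8 breaks. The reacting atoms C5, C1, O8 and C4 close a ring of four atoms at the transition state.

B: How did the forecaster get from there to a barrier?

A: The forecaster reasoned that a hydroxyl transfer through four centres, with no hydrogen moving, would be an unfavourable way to shuffle electrons. It expected the barrier to be above that of a decarboxylation that moves a proton along.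

B: And the look of the saddle point?

A: The forecaster judged the products to be poorer in bonding than the reactant. It expected the amino group and the carboxyl group on C1 to give too small a help to make up for that. A costly step of this kind should, the forecaster thought, have a transition state that looks like the products, with both breaking bonds stretched.

B: Which of the two did it stretch more?

A: The forecaster pictured C4-O8 as partly double in the carboxyl group and expected it to lengthen less. It expected C5-C1 to stretch more easily and to be the longer of the two at the saddle point.

B: Then geometry before energy. What does the optimised path have for C5-C1?

A: The bond starts with C5-C1 measuring 1.52 Å at the reactant end of the path, and the saddle point has C5-C1 measuring 1.74 Å at the transition state. The forecast of 2.10 Å for C5-C1 was 0.36 Å too long.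

B: The other breaking bond?

A: The path begins with C4-O8 measuring 1.33 Å at the reactant end of the path and reaches C4-O8 measuring 2.09 Å at the transition state. For this distance, the forecast of 1.95 Å for C4-O8 was 0.14 Å too short, which counts as a hit. But the guess that C5-C1 would stretch more and be the longer of the two at the saddle point does not hold.

B: Lengths are one gauge. What about bond orders?

A: A word on definitions: charges are IAO charges and bond orders are Wiberg bond orders in the IAO basis, at B3LYP-D3(BJ)/def2-SVP. On that gauge, the bond order of C4-O8 at the transition state, 0.25, is smaller than that of C5-C1, 0.62. In terms of progress, C4-O8 has made 79% of its change in bond order at the transition state, while C5-C1 has made 33% of its change in bond order.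

B: And the new bond?

A: C1-O8 has made 62% of its change in bond order. Over all three, on average the three forming and breaking bonds stand at 58% of their change in bond order.

B: Where on the path does that put the saddle point?

A: The blind forecast that the transition state would be late does not hold: the saddle point is central.

B: Now the height. By what convention?

A: For the energies, what follows is electronic energy at ωB97M-V/def2-TZVP on geometries from B3LYP-D3(BJ)/def2-SVP in the gas phase wherever nothing else is named, with each barrier counted from the minimum at the reactant end of the path. The two other methods come out with a barrier of 81.1 kcal/mol in electronic energy above the minimum at the reactant end of the path at B3LYP-D3(BJ)/def2-SVP in the gas phase and a barrier of 77.8 kcal/mol in electronic energy above the minimum at the reactant end of the path at M06-2X/def2-TZVP//B3LYP-D3(BJ)/def2-SVP in the gas phase.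

B: And the method the forecaster was asked about?

A: There the climb is a barrier of 77.0 kcal/mol in electronic energy above the minimum at the reactant end of the path at ωB97M-V/def2-TZVP//B3LYP-D3(BJ)/def2-SVP in the gas phase. On the height, the blind forecast of 62.0 kcal/mol for the barrier in electronic energy above the minimum at the reactant end of the path at ωB97M-V/def2-TZVP//B3LYP-D3(BJ)/def2-SVP in the gas phase was 15.0 kcal/mol too low.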